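What bonds change between which atoms in the step `Fc1cccc(/[CH:5]=[CH:9]\[CH2:7][SiH3:3])c1>>Fc1cccc([C@@H:5]([CH:9]=[CH2:7])[SiH3:3])c1`, and what barrier does the calculation give for it?

C7 is a methylene carbon: it bears two hydrogens and the silyl group, attached through Si3, and Si3 bears three hydrogens. C7 is also bonded to C9. C9 bears one hydrogen and stands in a double bond to C5. C5 bears one hydrogen and a benzene ring, and that ring carries a fluorine atom meta to C5. The double bond is drawn cis: the benzene ring on C5 and the carbon C7 on C9 lie on the same side of it.

As drawn, from left to right, this step is a 1,3-silyl shift of an allylsilane.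

The three-carbon chain runs C7, C9, C5, and Si3 starts on C7 and ends on C5, the other end of that chain. One bond forms and one breaks: the Si3-C5 bond forms and the Si3-C7 bond breaks. Within the chain, the C7-C9 bond rises to a double bond and the C9-C5 bond drops to a single bond. C9 keeps its one hydrogen and stands between C5 and C7 on both sides of the reaction. The benzene ring, its fluorine atom and the three hydrogens on Si3 stay in place, and none of their bonds is among those that change.

New in the product `[CH2:7]=[CH:9][C@@H:5]([SiH3:3])c1cccc(F)c1` are the Si3-C5 bond and the C7-C9 double bond. C5 now bears a hydrogen, the benzene ring, the silyl group and a vinyl group, four different groups, so C5 is a stereocentre, drawn in one configuration. C7 is now a terminal methylene carbon.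

Counted from the reactant at its lowest located minimum: electronic energies, gas phase, geometries from B3LYP-D3(BJ)/def2-SVP throughout.

This step's barrier is 48.2 kcal/mol at B3LYP-D3(BJ)/def2-SVP and 48.2 kcal/mol at ωB97M-V/def2-TZVP: it moves by 0.0 kcal/mol.

Among the 138 steps of its class computed alike the median move is -1.5 kcal/mol; between -2.7 kcal/mol and 0.0 kcal/mol lie eight of ten: this step lies at the upper edge of that span.

The barrier at B3LYP-D3(BJ)/def2-SVP with the class's median added came within 1.5 kcal/mol of the barrier at ωB97M-V/def2-TZVP in eight of ten or more of these steps: allow for as much on a next step of the class.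

This step's own sum, 46.7 kcal/mol, misses its barrier at ωB97M-V/def2-TZVP by 1.5 kcal/mol: within the allowance; with nothing added the two barriers lie 0.0 kcal/mol apart; this step is one of the 138 steps counted.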